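`C[C:6]#[N+:1][CH2-:7].CC/[CH:2]=[CH:5]/[N+](=O)[O-]>>CC[C@H:2]1[C:6](C)=[N:1][CH2:7][C@@H:5]1[N+](=O)[O-]`

`C[C:6]#[N+:1][CH2-:7].O=[N+]([O-])/[CH:5]=[CH:2]/C1CC1>>C[C:6]1=[N:1][CH2:7][C@H:5]([N+](=O)[O-])[C@H:2]1C1CC1`

One class holds both reactions shown: taken from left to right as drawn, either one is a 1,3-dipolar cycloaddition of a nitrile ylide to an alkene.

Same in both: the left-hand side holds the nitrile ylide, with a methyl group on its carbon C6 and its methylene end C7 on N1, beside an alkene whose double-bonded carbons are C2 and C5, with a nitro group on C5. Each right-hand side is one molecule with a five-membered ring. The ring runs C2, C6, N1, C7, C5 and back to C2. New on the right are C6-C2 and C7-C5, so two bonds form in each reaction. C2-C5 drops to a single bond. The ylide's carbon-nitrogen triple bond appears as a double bond in the ring, and the formal charges on N1 and C7 are gone. The one changed group is on C2: the ethyl member has an ethyl group there, the cyclopropyl member a cyclopropyl group. On the left-hand side it sits on C2 as an alkene carbon, next to C5. On the right-hand side it sits on C2 as a ring carbon, next to both C5 and C6. So in both members it stands directly on an atom whose bonds change.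

Lower means more negative or less positive, and a lower member is named only where the two differ by more than 1.0 kcal/mol; only the level changes; the reaction energies stay electronic and in the gas phase; the four numbers rest on the structures optimised at B3LYP-D3(BJ)/def2-SVP; one definition serves both members: right-hand side less left-hand side, taken between the separate, relaxed molecules of the two sides.

The reaction energies at B3LYP/def2-SVP are -64.0 kcal/mol (the ethyl member) and -61.8 kcal/mol (the cyclopropyl member), so that the ethyl member lies 2.2 kcal/mol lower.

The ethyl member's reaction energy at B3LYP-D3(BJ)/def2-SVP amounts to -72.2 kcal/mol, the cyclopropyl member's to -70.4 kcal/mol; the difference comes to 1.8 kcal/mol, and the lower value belongs to the ethyl member.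

The difference, the cyclopropyl member's reaction energy less the ethyl member's, is what a formal exchange would cost or give: the cyclopropyl member's reaction forwards together with the ethyl member's backwards.

The step from B3LYP/def2-SVP to B3LYP-D3(BJ)/def2-SVP changes the reaction energy of the ethyl member by -8.2 kcal/mol and that of the cyclopropyl member by -8.6 kcal/mol; that takes the difference from +2.2 kcal/mol to +1.8 kcal/mol: a change of 0.4 kcal/mol.

For 328 counted pairs from 315 reactions of the class, the median shift of a reaction energy is 7.4 kcal/mol in size, the median change of a difference 0.7 kcal/mol; eight in ten differences change by 1.3 kcal/mol or less; of 192 pairs with a lower member at B3LYP/def2-SVP, that member is still the lower at B3LYP-D3(BJ)/def2-SVP in 170, the other one in 2, and the call is too close in 20; this pair was itself counted for the class.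

If a further pair from the class is to be judged, the difference at B3LYP/def2-SVP serves as the estimate at B3LYP-D3(BJ)/def2-SVP, to within 1.3 kcal/mol eight times out of ten; the lower member stays the lower in 170 of 192 pairs that can be ranked; for a single reaction energy the median shift is 7.4 kcal/mol: at least twice a difference's 0.7 kcal/mol; the accuracy of either level is not what these counts test.

In this pair the difference changes by 0.4 kcal/mol, within the rule's 1.3 kcal/mol; and the ethyl member keeps the lower reaction energy from B3LYP/def2-SVP to B3LYP-D3(BJ)/def2-SVP.

How often such an estimate holds was counted on some computed cases of the class; for further cases it may hold less often.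

On the same geometries the more reliable ωB97M-V/def2-TZVP gives reaction energies of -79.1 kcal/mol for the ethyl member and -78.0 kcal/mol for the cyclopropyl member.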